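`C#[C:8][C@@H:6](C)[C:4](N)=[O:3]`

Note to self: the ring to look at is the one the reacting atoms C8, C6, C4 and O3 make at the saddle point, four atoms in all, in `C#[C:8][C@@H:6](C)[C:4](N)=[O:3]>>C#[C:8][O:3]/[C:4](N)=[CH:6]/C`. What changes in this step is this: a carbon-oxygen bond forms, a carbon-carbon bond breaks, a carbon-carbon single bond becomes a double bond and a carbon-oxygen double bond becomes a single bond; the class of this step holds steps that start from one molecule, taken from two public data sets and computed anew, that share one pattern of such changes with it. The class takes in which changing bonds share an atom and leaves out all else in a structure; in size the members go up to 10 non-hydrogen atoms.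

Start with the reactant, a single neutral molecule: a primary amide with an ethynyl group on the carbon next to the carbonyl. C4 is the carbonyl carbon. It carries O3 by a double bond, an amino group, and C6. C6 is a stereocentre and bears a hydrogen, a methyl group, C4 and C8. C8 is the inner carbon of the ethynyl group, triple-bonded to a terminal carbon that bears a hydrogen. O3 is bonded to C4 alone.

The ethynyl group changes its point of attachment from C6 to O3. C6-C8 breaks and C8-O3 forms. C4-O3 drops to a single bond, and C6-C4 rises to a double bond.

In the product, O3 is an ether oxygen between C4 and C8, and C6 is an alkene carbon. On the new alkene, C4 bears O3 and the amino group, and C6 bears a hydrogen and the methyl group, with the methyl group drawn trans to O3.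

Measured from the minimum at the reactant end of the path, the two barriers share one level, B3LYP-D3(BJ)/def2-SVP, which also gave geometries and harmonic frequencies; the gas counts as ideal, 1 atm, 298.15 K; in this class one molecule passes through the saddle point. From electronic to Gibbs free energy a barrier adds three changes: zero-point energy, thermal enthalpy, and entropy times minus the temperature. In free energy the barrier of this step reads 86.8 kcal/mol, in electronic energy 88.5 kcal/mol: they differ by the correction, -1.7 kcal/mol. Over 244 counted steps of the class: a median correction of -1.8 kcal/mol, -3.2 kcal/mol to -0.4 kcal/mol for four in five; this step's correction lies inside that range. To estimate a further step of this class, take 1.8 kcal/mol off its electronic barrier and expect to be within 1.4 kcal/mol, as for at least four in five counted steps. For this step the median correction gives 86.7 kcal/mol, the computed barrier 86.8 kcal/mol: a gap of 0.1 kcal/mol, inside the margin.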